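`C[SiH:6](C)[C:4](c1ccncc1)=[O:3]>>C[SiH:6](C)[O:3][C:4]c1ccncc1`

`C[SiH:6](C)[C:4](c1ncco1)=[O:3]>>C[SiH:6](C)[O:3][C:4]c1ncco1`

The two reactions drawn here belong to one class: read from left to right, each is a 1,2-shift of silicon from carbon to oxygen in an acylsilane.

The single change between the two structures is the ring on the acyl carbon. The 4-pyridyl member carries a six-membered ring with one nitrogen atom, joined through the ring carbon para to that nitrogen. The oxazol-2-yl member carries a five-membered ring with one oxygen atom and one nitrogen atom, joined through the ring carbon that stands between those two heteroatoms. Everything else is the same in both reactants. C4 is the carbonyl carbon, double-bonded to O3 and single-bonded to Si6, and Si6 bears two methyl groups and one hydrogen. In both reactions the Si6-O3 bond forms, the Si6-C4 bond breaks, and C4-O3 drops to a single bond. The varied ring sits directly on C4, an atom of the bond that breaks, and it stays bonded there from reactant to product. No bond of either ring is drawn as changing. Each product is a siloxycarbene: C4 has two bonds, one to O3 and one to the ring, and O3 now links C4 to Si6, which keeps its two methyl groups and its hydrogen.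

At 1.0 kcal/mol or less a gap counts as too close to call; each structure is the one optimised at B3LYP-D3(BJ)/def2-SVP, whatever the level of its energy; the kind of energy and the medium stay the same throughout: electronic energy, in the gas phase; a barrier means, for both members, the height above the reactant at its lowest located minimum.

At B3LYP-D3(BJ)/def2-SVP, the 4-pyridyl member has a barrier of 37.3 kcal/mol and the oxazol-2-yl member one of 38.7 kcal/mol; between the two lies a gap of 1.4 kcal/mol, the 4-pyridyl member being the lower.

The 4-pyridyl member comes to a barrier of 33.8 kcal/mol at B3LYP-D3(BJ)/def2-TZVP, the oxazol-2-yl member to one of 35.0 kcal/mol: the two lie 1.2 kcal/mol apart, and the 4-pyridyl member has the lower barrier.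

Set against B3LYP-D3(BJ)/def2-SVP, B3LYP-D3(BJ)/def2-TZVP moves the 4-pyridyl member's barrier by -3.5 kcal/mol and the oxazol-2-yl member's by -3.7 kcal/mol: the gap (the oxazol-2-yl member's barrier less the 4-pyridyl member's) goes from +1.4 kcal/mol to +1.2 kcal/mol and so moves by 0.2 kcal/mol.

Over 98 counted pairs, made of 80 reactions of this class, a barrier's move has a median size of 3.5 kcal/mol, a gap's move one of 0.2 kcal/mol, and eight of ten gaps move by no more than 0.5 kcal/mol; where the gap is called at B3LYP-D3(BJ)/def2-SVP, in 60 pairs, the order holds at B3LYP-D3(BJ)/def2-TZVP in 57, turns in none and is too close to call in 3; this pair is among those counted.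

When a further pair of the class is taken up, what the gap is at B3LYP-D3(BJ)/def2-SVP serves as the estimate at B3LYP-D3(BJ)/def2-TZVP, and eight of ten stay within 0.5 kcal/mol of that; a single barrier is another matter: its median move, 3.5 kcal/mol, is at least twice the gap's, 0.2 kcal/mol; the 0.5 kcal/mol comes from the spread of the gaps' moves and says nothing of the error of either level.

This pair's own move of the gap, 0.2 kcal/mol, lies within the 0.5 kcal/mol that covers eight cases of ten; the pair's order holds: the 4-pyridyl member has the lower barrier at B3LYP-D3(BJ)/def2-SVP and at B3LYP-D3(BJ)/def2-TZVP.

How often such an estimate holds was counted on some computed cases of the class; for further cases it may hold less often.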